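In the reaction `O[N:7]=[CH2:2].CN(C)[NH:5][CH3:4]>>CN(C)[NH:5][CH2:2][N:7](O)[CH3:4]`, a hydroxyl group stands on N7 of formaldehyde oxime, and two hydrogens stand on C2, the methylene end of its double bond. In trimethylhydrazine, N5 bears one hydrogen, the methyl group C4 and a dimethylamino group, and the second nitrogen of the hydrazine carries the two remaining methyl groups. Both reactants are drawn neutral, and the product is drawn neutral as well. The steps of its class are taken from two public data sets and computed anew: those in which the same pattern of bonds between the same elements forms, breaks and changes in order. The four atoms that matter are therefore two from each partner: the carbon and nitrogen of the double bond in the oxime, and the nitrogen and methyl carbon of a single bond in the hydrazine. C4-N5 breaks. C4-N7 forms, and the methyl group passes with its three hydrogens from the hydrazine to the oxime nitrogen. C2-N5 forms. C2-N7 drops to a single bond. All four changes belong to the same step, and at the saddle point the reacting atoms form a ring of four atoms: C2, N5, C4 and N7. The hydroxyl group, the dimethylamino group and the hydrogen on N5 take no part in any bond change as drawn. In the product, an open chain, C2 is a methylene bridge between two nitrogens; N5 now bears C2, its hydrogen and the dimethylamino group, and N7 bears C2, the methyl group C4 and the hydroxyl group. Gas phase, electronic energies, barriers from the separated molecules; the geometries come from B3LYP-D3(BJ)/def2-SVP. The barrier of this step: 74.4 kcal/mol at M06-2X/def2-TZVP; 73.8 kcal/mol at ωB97M-V/def2-TZVP; the move, -0.6 kcal/mol. The 106 steps of its class computed alike show -0.8 kcal/mol in the median for that change, eight of ten between -1.7 kcal/mol and 0.0 kcal/mol: this step lies inside that span. A next step of this class computed alike: its barrier at M06-2X/def2-TZVP plus the class's median, give or take 0.9 kcal/mol, is what to expect at ωB97M-V/def2-TZVP: it held in eight of ten or more of these steps. For this step too the sum came within the allowance: 73.6 kcal/mol, 0.2 kcal/mol from its barrier at ωB97M-V/def2-TZVP; without the median added the miss is 0.6 kcal/mol; this step is itself among the 106 steps counted.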